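`Cc1ccc([C@H:6](C)[c:9]2[n:5][o:3][c:8](=O)[o:7]2)cc1`

C6 is the carbon to watch: it carries a hydrogen, a methyl group and a para-tolyl group, and its fourth bond goes to C9 of the heterocycle. That heterocycle is a dioxazolone, a ring of five atoms running C9, N5, O3, C8, O7 and back to C9. C8 bears the carbonyl oxygen outside the ring, and N5 sits next to C9 and is bound to O3. The reaction to work through is `Cc1ccc([C@H:6](C)[c:9]2[n:5][o:3][c:8](=O)[o:7]2)cc1>>Cc1ccc([C@H:6](C)[N:5]=[C:9]=[O:7])cc1.O=[C:8]=[O:3]`.

Sort the atoms by where they end up. C8 leaves with its carbonyl oxygen and O3 as carbon dioxide, `O=C=O`. C9, N5 and O7 stay with C6 and make up the isocyanate `Cc1ccc([C@H:6](C)[N:5]=[C:9]=[O:7])cc1`, but the attachment at C6 is new: in the reactant C6 is bound to C9, in the product to N5. So the benzylic carbon moves from C9 over to its neighbour N5, and the ring comes apart.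

Now bond by bond. C6-N5 forms and C6-C9 breaks. N5-O3 breaks and C8-O7 breaks, and those two breaks cut the O3, C8 unit out of the ring. On one side, C9-O7 rises to a double bond, which gives the isocyanate its carbon-oxygen double bond. On the other side, O3-C8 rises to a double bond, the second such bond of carbon dioxide. The hydrogen, the methyl group and the para-tolyl group stay on C6, and no bond inside the para-tolyl group changes. C6 is a stereocentre as drawn, and the product retains the arrangement around it, with N5 in the place of C9. Note for later: one bond forms, three break and two gain order, six changes in a single step with one saddle point between the reactant and the two products. How high is that saddle point?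

Energies are electronic, at B3LYP-D3(BJ)/def2-SVP; the barrier is counted from the minimum at the reactant end of the path; each number in a solvent rests on single points at the gas-phase geometries and is set against the gas phase; 0.5 kcal/mol or less counts as about the same. The step has a barrier of 35.9 kcal/mol in the gas phase. With the conductor-like model, acetonitrile raises the barrier by 0.9 kcal/mol; toluene raises it by 0.5 kcal/mol: the second counts as about the same as in the gas phase. With SMD, acetonitrile raises the barrier by 0.9 kcal/mol; toluene raises it by 0.5 kcal/mol: the second counts as about the same as in the gas phase. Which of the two continuum models is used, the conductor-like one or SMD, moves the barrier by no more than 0.5 kcal/mol for either solvent. The charges are IAO charges. The labelled atoms are C6, the benzylic carbon, and N5, O3, C8, O7 and C9, the atoms of the ring as drawn; at them C6-N5 forms, C6-C9 breaks, N5-O3 breaks, C8-O7 breaks, C9-O7 rises to a double bond and O3-C8 rises to a double bond. Signs aside, the labelled atoms bear 0.33 e more charge at the transition state than at the reactant end of the path. Of every 100 steps computed alike whose labelled atoms bear over 0.10 e more charge, signs aside, at the transition state, acetonitrile in the conductor-like model lowers the barrier in 62, leaves it about the same in 21 and raises it in 17: this step is one of the 17 with the higher barrier; in SMD acetonitrile raises this step's barrier.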